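`F[C@H:5]([F:7])[CH2:1][SiH3:6]`

Two fluorine atoms, F7 among them, and one hydrogen sit on C5, and the neighbouring carbon C1 is a methylene carbon that carries the silyl group, whose silicon Si6 bears three hydrogens. The reaction as drawn is `F[C@H:5]([F:7])[CH2:1][SiH3:6]>>[F:7][SiH3:6].F[CH:5]=[CH2:1]`. As drawn, from left to right, this step is a four-centre beta-elimination of a 2-substituted ethylsilane. The reactant is a difluorinated ethylsilane, with F7 and Si6 on adjacent carbons. Two bonds break, C5-F7 and Si6-C1, and one forms, Si6-F7. The fluorine thus passes from carbon to silicon, and the silyl group departs from C1 as fluorosilane, in which Si6 now bears F7. The other product is vinyl fluoride: C1-C5 rises to a double bond, C5 now bears one fluorine and one hydrogen, and C1 bears two hydrogens. The geometries come from B3LYP-D3(BJ)/def2-SVP; the barriers, electronic energies in the gas phase, count from the reactant at its lowest located minimum. Between B3LYP-D3(BJ)/def2-SVP and ωB97M-V/def2-TZVP this step's barrier moves by -2.8 kcal/mol: from 40.6 kcal/mol to 37.8 kcal/mol. That move has a median of +1.3 kcal/mol in its class (114 steps computed alike) and runs from -1.9 kcal/mol to +3.1 kcal/mol in eight of ten: this step lies under the lower end of that span. The class's median move, +1.3 kcal/mol, is smaller than the allowance, so it is the allowance that counts; take the barrier at B3LYP-D3(BJ)/def2-SVP of a next step computed alike and add the median of its class; the barrier at ωB97M-V/def2-TZVP should lie within 3.2 kcal/mol of that: in the class itself that held for eight of ten or more of the steps. With nothing added this step's barriers at B3LYP-D3(BJ)/def2-SVP and at ωB97M-V/def2-TZVP lie 2.8 kcal/mol apart; adding the median gives 41.9 kcal/mol and leaves 4.1 kcal/mol: outside the allowance; for this one step adding the median widens the miss. This step is not among the 114 steps counted.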